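Which groups sit at the reacting atoms of `C1CCC([C@:4]2([N+:7](=[O:8])[O-:2])CCC[CH2:5]2)C1>>[O:8]=[N:7][OH:2].C1CCC([C:4]2=[CH:5]CCC2)C1`? C4 is a carbon of a five-membered ring, and beyond its two ring bonds it bears the nitro group, through N7, and a cyclopentyl group. C5 is its ring neighbour, a methylene carbon holding H5 and one further hydrogen.

As drawn, from left to right, this step is a five-centre loss of nitrous acid from a nitroalkane.

What stands on each side? On the left stands one molecule, `[O:8]=[N+:7]([O-:2])[C:4]1(C2CCCC2)CCC[CH2:5]1`. On the right stand two: nitrous acid, `O=NO`, and the alkene `[CH:5]1=[C:4](C2CCCC2)CCC1`, a cyclopentene with the cyclopentyl group on C4.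

Which bonds are gone, and which are new? C4-N7 breaks, parting the nitrogen from the carbon skeleton. H5-C5 breaks as well: H5 passes from C5 to O2, and H5-O2 is a new bond. C4-C5 rises to a double bond, and C5 is left with one hydrogen.

What does the drawing show at the nitrogen? In the reactant, N7 carries a positive formal charge and O2 a negative one, with O8 double-bonded to N7. In nitrous acid neither N7 nor O2 carries a formal charge, and O2 is the oxygen that holds the former H5.

Reaction energies are differences between the separate, relaxed molecules of the two sides; the geometries come from B3LYP-D3(BJ)/def2-SVP and stay the same at both levels; the energies are electronic, in the gas phase.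

At B3LYP-D3(BJ)/def2-SVP this step's reaction energy is 25.9 kcal/mol; at ωB97M-V/def2-TZVP it is 21.1 kcal/mol; that is a shift of -4.8 kcal/mol.

In this class, with 66 steps counted, the shift has a median of -5.2 kcal/mol, eight of ten from -6.1 kcal/mol to -4.2 kcal/mol; among those counted, this step lies inside that span.

For a further step of this class, its reaction energy at B3LYP-D3(BJ)/def2-SVP less 5.2 kcal/mol stands for the one at ωB97M-V/def2-TZVP, give or take 1.0 kcal/mol, that span's farthest reach from its median; such a margin covers the move from one level to the other and says nothing of the error left at the second.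

Worked on this step, 25.9 kcal/mol less 5.2 kcal/mol makes 20.7 kcal/mol; the value computed at ωB97M-V/def2-TZVP is 21.1 kcal/mol, 0.4 kcal/mol away, inside the margin.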